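`CC(=O)O[C:9]([CH:2]=[CH2:5])=[CH2:1].O=[N+]([O-])[CH:7]=[CH2:3]>>CC(=O)O[C:9]1=[CH:2][CH2:5][C@@H:7]([N+](=O)[O-])[CH2:3][CH2:1]1`

`C1CC1[C:9]([CH:2]=[CH2:5])=[CH2:1].O=[N+]([O-])[CH:7]=[CH2:3]>>O=[N+]([O-])[C@H:7]1[CH2:5][CH:2]=[C:9](C2CC2)[CH2:1][CH2:3]1`

The two reactions shown share their class: either one, taken from left to right as drawn, is a Diels-Alder reaction.

The single change between the two reactions is the group on C9: the acetoxy member carries an acetoxy group there, attached through its ester oxygen, and the cyclopropyl member carries a cyclopropyl ring, attached through one of its ring carbons. The left-hand side of each reaction holds two molecules: an open-chain diene with the carbon sequence C1, C9, C2, C5, and nitroethene, whose nitro group stands on C7. The right-hand side holds one molecule, a six-membered carbon ring running through C9, C2, C5, C7, C3 and C1. In both reactions, C5-C7 and C1-C3 form as new bonds. C5-C2, C9-C1 and C7-C3 each drops to a single bond, and C2-C9 rises to a double bond. On each side the changed group stands on C9, itself an atom whose bonds change. On the right-hand side, C9 is bonded directly to C1, which carries the new bond C1-C3, and stands two bonds from C5, which carries the new bond C5-C7.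

The four numbers rest on the structures optimised at B3LYP-D3(BJ)/def2-SVP; only the level changes; the reaction energies stay electronic and in the gas phase; right-hand side less left-hand side, taken between the separate, relaxed molecules of the two sides: that is either member's reaction energy; reaction energies are ranked with their signs, the more negative being the lower, and not ranked at 1.0 kcal/mol or less apart. For the reaction energy at B3LYP-D3(BJ)/def2-SVP the calculation returns -51.9 kcal/mol for the acetoxy member and -52.2 kcal/mol for the cyclopropyl member; the two differ by 0.3 kcal/mol: too close to call. At B3LYP-D3(BJ)/def2-TZVP, -45.1 kcal/mol is computed as the reaction energy of the acetoxy member, -43.6 kcal/mol as that of the cyclopropyl member; the two differ by 1.5 kcal/mol, with the acetoxy member the lower. The difference, the cyclopropyl member's reaction energy less the acetoxy member's, is what a formal exchange would cost or give: the cyclopropyl member's reaction forwards together with the acetoxy member's backwards. On going from B3LYP-D3(BJ)/def2-SVP to B3LYP-D3(BJ)/def2-TZVP the reaction energy of the acetoxy member shifts by +6.8 kcal/mol, the one of the cyclopropyl member by +8.6 kcal/mol; the difference between the two changes by 1.8 kcal/mol, from -0.3 kcal/mol to +1.5 kcal/mol. From 3,825 reactions of this class 3,580 pairs were formed and counted: a reaction energy shifts by 7.7 kcal/mol in the median, a difference by 0.4 kcal/mol (sizes only); eight in ten differences change by 0.9 kcal/mol at most; ranking is possible at B3LYP-D3(BJ)/def2-SVP for 2,304 pairs: at B3LYP-D3(BJ)/def2-TZVP the ranking comes out the same in 2,049, opposite in 27, too close to call in 228; the pairs counted for the class include this pair. Looking ahead to the next pair of this class, the difference at B3LYP-D3(BJ)/def2-SVP serves as the estimate at B3LYP-D3(BJ)/def2-TZVP, to within 0.9 kcal/mol eight times out of ten; of the 2,304 ranked pairs the ranking survives in 2,049; for a single reaction energy the median shift is 7.7 kcal/mol: at least twice a difference's 0.4 kcal/mol; the counts compare one setting with the other and give no verdict on either level. This pair's own difference changes by 1.8 kcal/mol between the two settings, outside the rule's 0.9 kcal/mol; the call is too close at B3LYP-D3(BJ)/def2-SVP; at B3LYP-D3(BJ)/def2-TZVP the lower reaction energy belongs to the acetoxy member.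

How often such an estimate holds was counted on some computed cases of the class; for further cases it may hold less often.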